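Let us take the bonds in `CC(C)[N:7]=[N+:5]=[N-:8].C/[CH:6]=[CH:3]\OC(F)(F)F>>CC(C)[N:7]1[N:5]=[N:8][C@@H:6](C)[C@H:3]1OC(F)(F)F` one at a time. N7-C3 forms, joining the nitrogen that carries the isopropyl group to the alkene carbon that carries the trifluoromethoxy group. N8-C6 forms at the other end, joining the terminal nitrogen to the carbon that carries the methyl group. C3-C6 drops to a single bond, and so does N7-N5. The product is a ring of five atoms: N7, N5, N8, C6 and C3. As drawn, from left to right, this step is a 1,3-dipolar cycloaddition of an azide to an alkene.

One saddle point sits between these two ends, and the word barrier hides several numbers for it. So let us put the questions on the board. How high is it? Counted from where? What happens to the number when the geometries stay and the level of theory changes? And what does a continuum medium do to it?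

Before any energy reaches the board, we fix the setting, unless another is named: electronic energy, ωB97M-V/def2-TZVP//B3LYP-D3(BJ)/def2-SVP, the gas phase, with a barrier measured from the separated molecules. Our saddle point has a barrier of 20.7 kcal/mol in electronic energy above the separated molecules at ωB97M-V/def2-TZVP//B3LYP-D3(BJ)/def2-SVP in the gas phase.

Now the starting point of the count. Two partners offer two zeros, the separated molecules and the complex that they form. The same saddle point also has a barrier of 25.1 kcal/mol in electronic energy above the complex of the two partners at ωB97M-V/def2-TZVP//B3LYP-D3(BJ)/def2-SVP in the gas phase. How far apart do the two zeros lie at the level that made the geometries? Counted from the complex of the two partners the barrier in electronic energy at B3LYP-D3(BJ)/def2-SVP in the gas phase is 7.0 kcal/mol higher than counted from the separated molecules. The depth of the complex is no sharp number here: in a double-zeta basis close partners borrow each other's basis functions, and that lowers both the complex and the transition state by a few kcal/mol against the separated molecules.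

Next on the board comes the level of theory. Keeping the structures of the saddle point and of the minima on both sides as B3LYP-D3(BJ)/def2-SVP gave them, the barrier in electronic energy above the separated molecules in the gas phase is 13.7 kcal/mol at B3LYP-D3(BJ)/def2-SVP, 20.6 kcal/mol at B3LYP/6-31G(d), 12.6 kcal/mol at B3LYP-D3(BJ)/6-31G(d), 13.7 kcal/mol at PBE0-D3(BJ)/def2-SVP and 20.7 kcal/mol at ωB97M-V/def2-TZVP. Each of these entries can also be read as a shift against the level that made the geometries, so let us take them in turn. In electronic energy in the gas phase, the change from B3LYP-D3(BJ)/def2-SVP to B3LYP/6-31G(d)//B3LYP-D3(BJ)/def2-SVP raises the barrier, counted from the separated molecules, by 6.9 kcal/mol. Next along the line, in electronic energy in the gas phase, the change from B3LYP-D3(BJ)/def2-SVP to B3LYP-D3(BJ)/6-31G(d)//B3LYP-D3(BJ)/def2-SVP lowers the barrier, counted from the separated molecules, by 1.1 kcal/mol. For the third comparison, in electronic energy in the gas phase, the change from B3LYP-D3(BJ)/def2-SVP to PBE0-D3(BJ)/def2-SVP//B3LYP-D3(BJ)/def2-SVP moves the barrier, counted from the separated molecules, by 0.0 kcal/mol: the two values count as about the same.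

That leaves our last question on the board. Going from the gas phase to a conductor-like polarizable continuum model of acetonitrile at B3LYP-D3(BJ)/def2-SVP, in electronic energy, raises the barrier, counted from the separated molecules, by 1.9 kcal/mol, and going from the gas phase to the SMD (solvation model based on density) continuum model of acetonitrile at B3LYP-D3(BJ)/def2-SVP, in electronic energy, moves the barrier, counted from the separated molecules, by 0.5 kcal/mol: the two values count as about the same. For the second solvent, going from the gas phase to a conductor-like polarizable continuum model of toluene at B3LYP-D3(BJ)/def2-SVP, in electronic energy, raises the barrier, counted from the separated molecules, by 1.1 kcal/mol, and going from the gas phase to the SMD (solvation model based on density) continuum model of toluene at B3LYP-D3(BJ)/def2-SVP, in electronic energy, moves the barrier, counted from the separated molecules, by 0.2 kcal/mol: the two values count as about the same.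

Where does the step lead? The calculation finds a reaction energy that comes to -30.8 kcal/mol in electronic energy between the minima at the two ends of the path at ωB97M-V/def2-TZVP//B3LYP-D3(BJ)/def2-SVP in the gas phase. The step has a reaction energy that comes to -25.4 kcal/mol in electronic energy between the minima at the two ends of the path at B3LYP-D3(BJ)/def2-SVP in the gas phase.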